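Which groups sit at the reacting atoms of `N#C[S@:2]([S:7][CH3:1])=[O:9]>>[CH2:1]=[S:7].N#C[S:2][OH:9]`?

The step drawn here, read from left to right, is a syn elimination of a thiosulfinate over five centres, giving a thiocarbonyl compound and a sulfenic acid.

The reactant `[CH3:1][S:7][S@:2](=[O:9])C#N` has a methyl group on S7, and S7 is joined by a single bond to S2. S2 carries the cyano group, O9 by a double bond, and S7, and it is drawn with a defined configuration. H1 is one of the three hydrogens on C1.

What does each product hold? `[CH2:1]=[S:7]` is the thiocarbonyl compound, a methylene end at C1 double-bonded to S7. `N#C[S:2][OH:9]` is the sulfenic acid, in which S2 is bonded to the cyano group and to O9, and O9 bears the former H1.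

Which bonds change? H1-O9 forms. H1-C1 breaks, as H1 passes from C1 to O9. S7-S2 breaks. C1-S7 rises to a double bond, and S2-O9 drops to a single bond. At the saddle point, C1, H1, O9, S2 and S7 form a ring of five atoms.

Barriers are heights above the reactant at its lowest located minimum; a solvent model enters by single points alone, on the geometries optimised in the gas phase; the barriers told here are electronic energies, all at B3LYP-D3(BJ)/def2-SVP.

This step's barrier stands at 16.7 kcal/mol in a conductor-like polarizable continuum model of acetonitrile and at 16.6 kcal/mol in the SMD (solvation model based on density) continuum model of acetonitrile: the change of model shifts the barrier by -0.1 kcal/mol.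

In the class as counted, 89 steps, a median shift of -0.5 kcal/mol is found, and a span of -0.7 kcal/mol to -0.3 kcal/mol for eight of ten; this step is one of the counted; it lies above that span.

If a further step of this class is in question, the barrier in the SMD model of acetonitrile is estimated as the one in the conductor-like model of acetonitrile less 0.5 kcal/mol, the margin being 0.2 kcal/mol, the farthest that the span runs from its median; the margin is on the shift alone, not on how true either model is.

Taking this step as the case, 16.7 kcal/mol less 0.5 kcal/mol is 16.2 kcal/mol, and the calculation in the SMD model of acetonitrile has 16.6 kcal/mol; the gap, 0.4 kcal/mol, lies outside the margin; with nothing taken off the gap would be 0.1 kcal/mol: on this step the rule does worse than leaving the barrier as it is. A basis as small as def2-SVP describes oxidised sulfur poorly. On the same geometries the more reliable ωB97M-V/def2-TZVP puts this step's gas-phase barrier 12.9 kcal/mol higher than B3LYP-D3(BJ)/def2-SVP does.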